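`CS[C:1](=[S:4])[O:5][C@@H:9](C)[CH2:8]C(C)C>>CS[C:1]([SH:4])=[O:5].CC(C)/[CH:8]=[CH:9]/C`

`CO[CH2:8][C@H:9](C)[O:5][C:1](SC)=[S:4]>>CO/[CH:8]=[CH:9]/C.CS[C:1](=[O:5])[SH:4]`

The two reactions drawn here belong to one class: read from left to right, each is a Chugaev elimination.

Same in both: the molecule is a methyl xanthate of a secondary alcohol. C1 carries a methylthio group, the thione sulfur S4 and O5, and O5 is bonded to C9, which also holds a methyl group and one hydrogen. C8 is the methylene carbon next to C9, and H8 sits on it. In the same step H8-S4 forms, H8-C8 breaks and C9-O5 breaks, and the reacting atoms H8, S4, C1, O5, C9 and C8 form a ring of six atoms. C8-C9 rises to a double bond, as does O5-C1, and C1-S4 drops to a single bond.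

The changed group is the one on C9, an atom with a breaking bond to O5. Each version of that group is attached through C8, itself a reacting atom. The difference sits on C8: the isobutyl member has an isopropyl group there, the methoxymethyl member a methoxy group, with its oxygen bonded straight to C8.

Both reactions give the same sulfur product: C1 keeps its methylthio group, O5 is now the carbonyl oxygen, and S4 is a thiol sulfur holding the former H8. The other product has a trans double bond between C8 and C9, with the methyl group on C9. The isobutyl member gives an alkene with isopropyl on C8, the methoxymethyl member an enol ether with methoxy on C8.

The two barriers have the same kind of zero: the reactant at its lowest located minimum; no lower barrier is named where the two lie within 1.0 kcal/mol; every barrier below is an electronic energy at B3LYP-D3(BJ)/def2-SVP; no structure is optimised anew in the solvent model: the geometries are the gas-phase ones.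

The barriers in the gas phase are 34.2 kcal/mol for the isobutyl member and 35.4 kcal/mol for the methoxymethyl member; the isobutyl member's is the lower by 1.2 kcal/mol.

For the isobutyl member the barrier in a conductor-like polarizable continuum model of toluene is 32.8 kcal/mol, for the methoxymethyl member it is 34.2 kcal/mol: the isobutyl member has the lower barrier, by 1.4 kcal/mol.

The isobutyl member's barrier moves by -1.4 kcal/mol from the gas phase to the conductor-like model of toluene, the methoxymethyl member's by -1.2 kcal/mol; with its sign, as the methoxymethyl member's barrier less the isobutyl member's, the gap reads +1.2 kcal/mol and then +1.4 kcal/mol: a move of 0.2 kcal/mol.

Among 119 counted pairs that 134 reactions of the class form, barriers move by 0.8 kcal/mol in the median, gaps by 0.3 kcal/mol, each taken without its sign; in eight of ten pairs the gap moves by 0.6 kcal/mol at most; where the gap is called in the gas phase, in 86 pairs, the order holds in the conductor-like model of toluene in 80, turns in none and is too close to call in 6; this pair is among those counted.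

Should a further pair of this class come up, the estimate of the gap in the conductor-like model of toluene is the gap in the gas phase, to within 0.6 kcal/mol in eight cases of ten; against a gap's 0.3 kcal/mol, a barrier's own median move is 0.8 kcal/mol: twice as much or more; these numbers are on the change of medium alone, not on how true the continuum model is.

This pair's gap moves by 0.2 kcal/mol, within the allowance of 0.6 kcal/mol; the isobutyl member has the lower barrier in the gas phase and in the conductor-like model of toluene alike: the order holds.

How often such an estimate holds was counted on some computed cases of the class; for further cases it may hold less often.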